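In the sulfine `CC(C)/[CH:4]=[S+:3]/[O-:9]`, C4 carries an isopropyl group and a hydrogen and is double-bonded to S3, which bears a formal positive charge; O9, joined to S3, bears a formal negative charge. In the alkene `C/[CH:2]=[CH:6]/OC(F)(F)F`, C2 carries a methyl group and C6 a trifluoromethoxy group. The reaction as drawn is `CC(C)/[CH:4]=[S+:3]/[O-:9].C/[CH:2]=[CH:6]/OC(F)(F)F>>CC(C)[C@@H:4]1[S:3][O:9][C@@H:6](OC(F)(F)F)[C@@H:2]1C`. As drawn, from left to right, this step is a 1,3-dipolar cycloaddition of a sulfine (a thiocarbonyl oxide) to an alkene. C4-C2 and O9-C6 form, while C4-S3 and C2-C6 each drop to a single bond. The product ring has five members: C4, S3, O9, C6 and C2.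

The forecaster reasoned that the three fluorines would pull electron density away from the ether oxygen. It thought that the alkene would therefore be only weakly activated. The frontier orbital gap should stay moderate. The isopropyl group on C4 and the methyl group on C2 should hinder the forming C4-C2 bond. A barrier above that of a simple unsubstituted alkene would then be expected. Trading two pi bonds for two sigma bonds should release energy. The weak sulfur-oxygen single bond of the ring should temper that release. The forecaster reasoned that the loss of charge separation in the sulfine would add stabilization.

For the climb itself, barriers are counted from the separated molecules; unless something else is named they are given in electronic energy, in the gas phase, at ωB97M-V/def2-TZVP//B3LYP-D3(BJ)/def2-SVP. The calculation gives a 19.1 kcal/mol barrier in electronic energy above the separated molecules at ωB97M-V/def2-TZVP//B3LYP-D3(BJ)/def2-SVP in the gas phase. The blind forecast of 15.0 kcal/mol for the barrier in electronic energy above the separated molecules at ωB97M-V/def2-TZVP//B3LYP-D3(BJ)/def2-SVP in the gas phase came out 4.1 kcal/mol too low. The complex of the two partners offers a second zero, and the same saddle point stands at a 24.3 kcal/mol barrier in electronic energy above the complex of the two partners at ωB97M-V/def2-TZVP//B3LYP-D3(BJ)/def2-SVP in the gas phase. The geometry's own level allows the two zeros to be compared directly. Counted from the complex of the two partners the barrier in electronic energy at B3LYP-D3(BJ)/def2-SVP in the gas phase is 9.9 kcal/mol higher than counted from the separated molecules. The depth of the complex is no sharp number here: in a double-zeta basis close partners borrow each other's basis functions, and that lowers both the complex and the transition state by a few kcal/mol against the separated molecules. The next question is what other levels make of the same saddle point. Keeping the structures of the saddle point and of the minima on both sides as B3LYP-D3(BJ)/def2-SVP gave them, the barrier in electronic energy above the separated molecules in the gas phase is 7.5 kcal/mol at B3LYP-D3(BJ)/def2-SVP, 19.2 kcal/mol at B3LYP/6-31G(d), 12.1 kcal/mol at M06-2X/6-311+G(d,p), 12.4 kcal/mol at ωB97X-D/def2-SVP and 19.1 kcal/mol at ωB97M-V/def2-TZVP. Set against the starting value, going from B3LYP-D3(BJ)/def2-SVP to B3LYP/6-31G(d)//B3LYP-D3(BJ)/def2-SVP, in electronic energy in the gas phase, raises the barrier, counted from the separated molecules, by 11.7 kcal/mol. In the same comparison, going from B3LYP-D3(BJ)/def2-SVP to M06-2X/6-311+G(d,p)//B3LYP-D3(BJ)/def2-SVP, in electronic energy in the gas phase, raises the barrier, counted from the separated molecules, by 4.6 kcal/mol, and going from B3LYP-D3(BJ)/def2-SVP to ωB97X-D/def2-SVP//B3LYP-D3(BJ)/def2-SVP, in electronic energy in the gas phase, raises the barrier, counted from the separated molecules, by 4.9 kcal/mol.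

The remaining question is where the step leads. On the energy of the whole reaction, the blind forecast of -28.0 kcal/mol for the reaction energy in electronic energy between the separate, relaxed molecules of the two sides at ωB97M-V/def2-TZVP//B3LYP-D3(BJ)/def2-SVP in the gas phase came out 13.9 kcal/mol too high. The calculation puts the step at a reaction energy of -41.9 kcal/mol in electronic energy between the separate, relaxed molecules of the two sides at ωB97M-V/def2-TZVP//B3LYP-D3(BJ)/def2-SVP in the gas phase. The path itself shows a reaction energy of -32.6 kcal/mol in electronic energy between the minima at the two ends of the path at ωB97M-V/def2-TZVP//B3LYP-D3(BJ)/def2-SVP in the gas phase. The same path also shows a reaction energy of -37.3 kcal/mol in electronic energy between the minima at the two ends of the path at B3LYP-D3(BJ)/def2-SVP in the gas phase.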